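`c1cccc(c1)C(C)(C)C[C@@:7]([C:1](=[O:8])[NH:2][c:3]1cc2c(C)noc(=O)c2c[cH:5]1)([OH:6])Cc1ccccc1`

The moving part is the bond C1-N2, which joins the carbonyl carbon C1 to the amide nitrogen N2 in `c1cccc(c1)C(C)(C)C[C@@:7]([C:1](=[O:8])[NH:2][c:3]1cc2c(C)noc(=O)c2c[cH:5]1)([OH:6])Cc1ccccc1`. No bond forms or breaks: this is a turn around the bond from carbon to nitrogen of an N-aryl amide. N2 carries H2 and the aromatic carbon C3, which belongs to a benzene ring fused to another ring holding a methyl group, a ring carbonyl and adjacent nitrogen and oxygen atoms. C5 is the ring carbon beside C3, and the bond C3-N2 offers the aromatic ring an axis of its own. C1 carries O8 and the fully substituted stereocentre C7. C7 in turn bears the hydroxyl oxygen O6, a benzyl group, and a methylene group leading to a carbon with methyl groups and a phenyl ring. The path from H2 to O6 runs through N2, C1 and C7. OrbMol v2 (a neural network potential) produced geometries and energies.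

The drawing leaves several matters open. Which neighbour of N2 faces O8 at each end of the turn? Does N2 stay flat on the way over, or does it fold? Does C1-N2 stretch at the top? Does H2 keep its contact with the hydroxyl oxygen? Does the aromatic ring stay still or follow? How high is the top, and how far apart do the minima lie?

The side of O8 is held by C3 at the start and by H2 at the end. The dihedral angle O8-C1-N2-H2 is about 180° at the start, 75° at the saddle point and about 10° at the end, and the dihedral angle O8-C1-N2-C3 reads -64° in the transition state, against about 10° at the start and about 165° at the end. At the transition state C3 and H2 straddle the carbonyl plane and lean toward O8. C1-N2 passes from 1.36 Å through 1.44 Å at the saddle point to 1.37 Å. The sum of the three bond angles at N2 reads about 345° at the transition state, against 359° at the start and 356° at the end. At the saddle point C1-O8 comes to 1.20 Å; it is 1.21 Å at the start and 1.22 Å at the end, while C1-C7 is 1.53 Å at all three points. OrbMol v2 was trained to match ωB97M-V with def2-TZVPD. The contact H2···O6 is 2.1 Å at the start, 3.5 Å in the transition state and 3.8 Å at the end. C3-N2 turns as well on the way: the departure from flat about C3-N2 is about 20° at the start, about 30° at the saddle and about 80° at the end.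

Counting starts at the starting minimum, with gas-phase electronic energy. The turn from the first minimum meets an 18.1 kcal/mol barrier. A single initial conformer lies behind the barrier. The second minimum sits 11.3 kcal/mol above the first. From there the molecule faces a return barrier of 6.8 kcal/mol. Only one of the two ways over the top was calculated.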